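`C[C:3](=[O:9])[C@@H:1](C1OCCO1)[SiH3:7]>>C/[C:3]([O:9][SiH3:7])=[CH:1]/C1OCCO1`

`C[C:3](=[O:9])[C@H:1](c1ccncc1)[SiH3:7]>>C/[C:3]([O:9][SiH3:7])=[CH:1]/c1ccncc1`

The two reactions shown share their class: either one, taken from left to right as drawn, is a 1,3-shift of a silyl group from carbon to oxygen.

The 1,3-dioxolan-2-yl member and the 4-pyridyl member have the same reacting frame: a methyl ketone with carbonyl carbon C3 and carbonyl oxygen O9, and next to C3 the carbon C1, which carries one hydrogen. On the left-hand side of each reaction stands this ketone, with the silyl group attached through Si7 to C1. On the right-hand side stands a silyl enol ether, with Si7 on O9 and a double bond between C1 and C3. In both reactions, Si7-O9 forms and Si7-C1 is lost, while C1-C3 rises to a double bond and C3-O9 drops to a single bond.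

The one group that is changed is the substituent on C1. The 1,3-dioxolan-2-yl member carries a saturated five-membered ring with two oxygens, attached through the carbon between them. The 4-pyridyl member carries a six-membered ring with one nitrogen, attached through the carbon opposite that nitrogen. In both members this group is bonded directly to C1, one of the atoms whose bonds change. On the left-hand side the group shares C1 with Si7; on the right-hand side it sits on one end of the new double bond.

The level B3LYP-D3(BJ)/def2-SVP and the gas phase are common to the four reaction energies; two reaction energies within 1.0 kcal/mol of each other are too close to call; otherwise the more negative one is named as the lower; reactants and products keep the structures optimised at B3LYP-D3(BJ)/def2-SVP, where their harmonic frequencies are computed as well; one definition serves both members: right-hand side less left-hand side, taken between the reactant and the product, each at its lowest located minimum; the zero-point-corrected energy of a molecule is its electronic energy together with what its harmonic vibrations hold at absolute zero. In electronic energy the 1,3-dioxolan-2-yl member shows a reaction energy of -5.2 kcal/mol, the 4-pyridyl member one of -9.1 kcal/mol; the two differ by 3.9 kcal/mol, with the 4-pyridyl member the lower. The 1,3-dioxolan-2-yl member's reaction energy in the zero-point-corrected energy amounts to -4.4 kcal/mol, the 4-pyridyl member's to -8.6 kcal/mol; the two differ by 4.2 kcal/mol, with the 4-pyridyl member the lower. Run the 4-pyridyl member's reaction forwards and the 1,3-dioxolan-2-yl member's backwards, on paper: the energy of that exchange is the 4-pyridyl member's reaction energy less the 1,3-dioxolan-2-yl member's. As the kind of energy changes, the 1,3-dioxolan-2-yl member's reaction energy shifts by +0.8 kcal/mol, the 4-pyridyl member's by +0.5 kcal/mol: the difference goes from -3.9 kcal/mol to -4.2 kcal/mol, a change of 0.3 kcal/mol. In this class, where 196 pairs of 185 reactions are counted, signs aside, the median is 0.2 kcal/mol for a reaction energy's shift and 0.2 kcal/mol for a difference's change, and 0.4 kcal/mol bounds the change in eight pairs out of ten; a lower member is named in electronic energy in 145 pairs; in the zero-point-corrected energy that member stays lower in 143, gives way in none, and the call is too close in 2; that count includes this pair. On a further pair from this class, the difference in the zero-point-corrected energy can be put equal to the one in electronic energy, a rule that is off by 0.4 kcal/mol or less eight times out of ten; in 143 of the 145 ranked pairs the lower member stays the same; for a single reaction energy the median shift, 0.2 kcal/mol, is not above the 0.2 kcal/mol by which a difference changes; whether the harmonic treatment is right in itself, these counts do not say. Carried over unchanged, this pair's difference would be off by 0.3 kcal/mol, within the 0.4 kcal/mol allowed; and the 4-pyridyl member keeps the lower reaction energy from electronic energy to the zero-point-corrected energy.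

How often such an estimate holds was counted on some computed cases of the class; for further cases it may hold less often.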